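The question is which bonds change in `COC(=O)[C:4](/[CH:6]=[CH:5]\[CH:8]=[CH2:1])=[C:2]=O>>COC(=O)[C:4]1=[CH:6][CH:5]=[CH:8][CH2:1][C:2]1=O` and how high the barrier of this step stands from one setting to another.

C4 carries three groups as drawn: the methyl ester group, the ketene carbon C2 through a double bond, and a chain that starts at C6. C2 has two double bonds, one to C4 and one to its oxygen, and carries nothing else. The chain runs C6, C5, C8, C1, with a double bond at C6-C5, a single bond at C5-C8 and a double bond at C8-C1. C1 is a methylene end and carries only hydrogens. The double bond C6-C5 is drawn cis: C4 and C8 stand on one side of it. The atoms C2, C4, C6, C5, C8 and C1 thus form an unbroken run of alternating double and single bonds, with C2 and C1 at its two ends.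

The product as drawn holds a six-membered ring with a ketone, and the ester group stands on the neighbouring ring carbon. Reading the two sides against each other, one bond forms, C2-C1, and nothing breaks. The remaining changes run along the chain. C2-C4 drops to a single bond, C6-C5 drops to a single bond and C8-C1 drops to a single bond, while C4-C6 rises to a double bond and C5-C8 rises to a double bond. In the product, C1 is a ring methylene between C8 and C2, and C2 is the ketone carbon, bonded to C1 and C4. The step is a ring closure within one molecule, with no atom gained or lost.

Each number in a solvent rests on single points at the gas-phase geometries, in electronic energy at B3LYP-D3(BJ)/def2-SVP, and is set against the gas phase; the barrier is counted from the minimum at the reactant end of the path; up to 0.5 kcal/mol counts as about the same.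

For this ring closure the calculation gives a barrier of 7.9 kcal/mol in the gas phase.

Acetonitrile lowers the barrier by 1.3 kcal/mol in the conductor-like model and lowers it by 1.3 kcal/mol in SMD.

Toluene lowers the barrier by 0.7 kcal/mol in the conductor-like model and lowers it by 0.7 kcal/mol in SMD.

The ester group stays attached to C4 from end to end, and none of its bonds changes.

In the conductor-like model the barrier comes out 0.6 kcal/mol lower in acetonitrile than in toluene.

Charges are IAO charges.

The labelled atoms are the carbons C1, C2, C4, C5, C6 and C8 of the ketene unit and the chain: C2-C1 forms, C4-C6 rises to a double bond, C5-C8 rises to a double bond, C2-C4 drops to a single bond, C6-C5 drops to a single bond and C8-C1 drops to a single bond.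

At the transition state the labelled atoms bear 0.14 e less charge, signs aside, than at the reactant end of the path.

Of every 100 steps computed alike whose labelled atoms bear over 0.10 e less charge, signs aside, at the transition state, acetonitrile in the conductor-like model lowers the barrier in 31, leaves it about the same in 36 and raises it in 33: this step is one of the 31 with the lower barrier; in SMD acetonitrile lowers this step's barrier.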